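Could you walk me through what happens to the bonds when these two molecules react, and how high the climb is?

Let us begin at the reactant end of the path and read the structures, with the reaction as drawn in front of us: `COC/[C:1](C)=[S+:7]/[O-:2].C[C:9]#[C:8]Br>>COC[C@@:1]1(C)[S:7][O:2][C:9](C)=[C:8]1Br`. The step drawn here, read from left to right, is a 1,3-dipolar cycloaddition of a sulfine (a thiocarbonyl oxide) to an alkyne.

On the left stands the sulfine. C1 carries a methyl group and a methoxymethyl group and is double-bonded to S7. S7 bears a formal positive charge and is single-bonded to O2, which bears a formal negative charge. Its partner is the alkyne: C8 carries the bromine, C9 carries a methyl group, and C8-C9 is a triple bond. At this end of the path, C1 and C8 share no bond, and O2 and C9 share none.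

Now read across the arrow. C1-C8 is a new bond and O2-C9 is a new bond, so two bonds form. C1-S7 drops to a single bond. C8-C9 drops to a double bond. S7-O2 is drawn single on both sides, and the formal charges on S7 and O2 are gone on the right. C1, S7, O2, C9 and C8 now make up a ring of five atoms, in which S7 stands between C1 and O2. C1 keeps its methyl and methoxymethyl groups, C8 keeps the bromine, and C9 keeps its methyl group.

The drawing tells us which atoms end up bonded. It leaves open how high the energy stands and how the bonds share the path. Two ground rules for the numbers come in here: what follows is electronic energy at B3LYP-D3(BJ)/def2-SVP in the gas phase wherever nothing else is named, with each barrier counted from the complex of the two partners. Throughout, the bond orders are of Wiberg's kind, in the IAO basis.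

Where does the transition state lie? The transition state lies at 36% of the stretch of the path in which the bonds change. Look there at C1-C8 and O2-C9, the two bonds that the drawing adds. At 36% of the stretch of the path in which the bonds change the electronic energy at B3LYP-D3(BJ)/def2-SVP in the gas phase is 20.1 kcal/mol above the complex of the two partners, with C1-C8 at 2.32 Å (bond order 0.29), O2-C9 at 2.17 Å (0.27). Judged by how far the bond changes have come, the transition state is early.

How high is the climb? In the calculation it comes out as a barrier of 20.1 kcal/mol in electronic energy above the complex of the two partners at B3LYP-D3(BJ)/def2-SVP in the gas phase, with a barrier of 26.6 kcal/mol in electronic energy above the complex of the two partners at ωB97M-V/def2-TZVP//B3LYP-D3(BJ)/def2-SVP in the gas phase beside it.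

In how many stages does the path run? The path runs in one stage.

And do the two new bonds change together or one after the other? C1-C8 reaches half of its change at 50% of the stretch of the path in which the bonds change, and O2-C9 reaches half of its change at 56% of that stretch.

Stay with C1-C8 and O2-C9 at a second point of the path. At 77% of the stretch of the path in which the bonds change the electronic energy at B3LYP-D3(BJ)/def2-SVP in the gas phase is 11.3 kcal/mol below the complex of the two partners, with C1-C8 at 1.83 Å (bond order 0.82), O2-C9 at 1.69 Å (0.80).

Note that the point at 77% of that stretch is not the path's end: its energy stands 45.5 kcal/mol above the minimum at the product end of the path. Across the whole path the calculation finds a reaction energy of -56.8 kcal/mol in electronic energy between the minima at the two ends of the path at B3LYP-D3(BJ)/def2-SVP in the gas phase. The def2-SVP basis is too small for the bonds of oxidised sulfur. With the geometries unchanged, a better level, ωB97M-V/def2-TZVP, gives this step a reaction energy of -50.1 kcal/mol.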